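I start with what is drawn. The reactant is `C=C(O)C(=O)NN`, with labels `N[NH:9][C:3](=[O:1])[C:6](O)=[CH2:7]`. C3 is a carbonyl carbon. It carries O1 by a double bond, the nitrogen N9, and the carbon C6. N9 bears one hydrogen and a terminal amino group. C6 carries a hydroxyl group and is doubly bonded to the methylene carbon C7. The product is `N[NH:9][CH2:7][C:6](O)=[C:3]=[O:1]`. There N9 sits on C7, and C3 has only two neighbours, C6 and O1.

Now I list the bonds. N9-C7 forms. N9-C3 breaks. C6-C7 drops to a single bond. C3-C6 rises to a double bond. The nitrogen moves from one end of the three-carbon chain to the other end. At the transition state the reacting atoms form a ring of four atoms.

What would one expect from the structures alone? The forecaster reasoned that the nitrogen lone pair could not overlap with both C3 and C7 at once, so the nitrogen would detach before it reattached. It reasoned that the link from N9 to the carbonyl carbon was strong and would have to give way before the nitrogen could reach C7. The forecaster pictured the hydrazine fragment swinging across the enol before the new bond could form. N9-C3 should then change before N9-C7, and the path would run in two stages. The forecaster thought that the product was less stabilised than the reactant, so the transition state was expected to be late. For the barrier, the forecaster assumed a penalty for the four-centre shift and expected the cost of the product to come on top of it.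

Now I walk the path. I need conventions before any number. For the energies, the level is B3LYP-D3(BJ)/def2-SVP in the gas phase and the energies are given in electronic energy, unless something else is named; a barrier is counted from the minimum at the reactant end of the path. For the bonds, by bond order is meant the Wiberg bond order in the IAO basis, by charge the IAO charge.

I look at the two bonds to N9 at a point near the reactant end. In the calculation, at 25% of the stretch of the path in which the bonds change the electronic energy at B3LYP-D3(BJ)/def2-SVP in the gas phase is 23.6 kcal/mol above the minimum at the reactant end of the path, with N9-C7 at 2.55 Å (bond order 0.02), N9-C3 at 1.43 Å (0.99).

Where is the top? I commit to asking that next. The transition state lies at 52% of the stretch of the path in which the bonds change. On its position, the blind forecast that the transition state would be late does not hold: judged by how far the bond changes have come, the transition state is central.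

How high is the top? The climb comes out as a barrier in electronic energy above the minimum at the reactant end of the path at B3LYP-D3(BJ)/def2-SVP in the gas phase that comes to 72.3 kcal/mol. The second level, on the same geometry, gives a barrier in electronic energy above the minimum at the reactant end of the path at ωB97M-V/def2-TZVP//B3LYP-D3(BJ)/def2-SVP in the gas phase that comes to 71.9 kcal/mol. Against that height, the blind forecast of 52.0 kcal/mol for the barrier in electronic energy above the minimum at the reactant end of the path at B3LYP-D3(BJ)/def2-SVP in the gas phase came out 20.3 kcal/mol too low.

Next I go past the top and look at the same two bonds again, on the product side. The computed path shows that at 75% of the stretch of the path in which the bonds change the electronic energy at B3LYP-D3(BJ)/def2-SVP in the gas phase is 49.0 kcal/mol above the minimum at the reactant end of the path, with N9-C7 at 1.49 Å (bond order 0.95), N9-C3 at 1.82 Å (0.45).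

Which bond goes when? I take each bond on its own. N9-C7 reaches half of its change at 51% of the stretch of the path in which the bonds change. N9-C3 reaches half of its change at 66% of that stretch. As for the sequence, the blind forecast that N9-C3 would change before N9-C7 along the path has the numbers leaning against it: they put N9-C7 ahead, though not by enough on every measure for a firm call.

One question is left: does the path have one part or more? The forecast that the path would run in two stages holds: the path runs in two stages through a single transition state, with no minimum between them.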